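The bonds to be made and broken are read from `C[C@@H]([CH:1]=[O:3])[C:6](=O)[NH2:4]>>C[C@H]1[C@H:1]([NH2:4])[O:3][C:6]1=O`: C1-N4 and O3-C6 form, and C6-N4 breaks. The steps of its class are taken from two public data sets and computed anew: those in which the same pattern of bonds between the same elements forms, breaks and changes in order.

The reactant, `C[C@@H]([CH:1]=[O:3])[C:6]([NH2:4])=O`, is an open-chain molecule with two carbonyl groups attached to one carbon. That central carbon is a stereocentre and bears a methyl group, a hydrogen, an aldehyde group and a primary amide group. It is the one atom between C1 and C6, and it is not among the reacting atoms. The aldehyde carbon C1 carries a hydrogen and is doubly bonded to O3. The amide carbon C6 carries a carbonyl oxygen and the nitrogen N4, which bears two hydrogens. That carbonyl oxygen has no label and stands in none of the changing bonds.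

The two groups exchange partners across the chain. The nitrogen N4 is detached from C6 and attached to C1, and O3 acquires C6 as a new neighbour. The C1-O3 bond drops to a single bond, and the atoms remain joined. The hydrogens on C1 and N4 remain where they are drawn, so no hydrogen is transferred in this step. At the saddle point the reacting atoms C1, N4, C6 and O3 form a ring of four atoms.

The product, `C[C@@H]1[C:6](=O)[O:3][C@H:1]1[NH2:4]`, is a lactone with a new ring of four atoms, made up of the central carbon, C1, O3 and C6. C1 now bears a hydrogen, the amino group and the ring oxygen O3, and it is a new stereocentre. C6 now bears O3 as well as its carbonyl oxygen.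

Electronic energies in the gas phase, barriers from the minimum at the reactant end of the path; both levels on geometries from B3LYP-D3(BJ)/def2-SVP. -0.1 kcal/mol: by so much this step's barrier moves from B3LYP/def2-SVP, 67.8 kcal/mol, to B3LYP-D3(BJ)/def2-SVP, 67.7 kcal/mol. Its class, 96 steps computed alike, has a median of -0.3 kcal/mol for that change, with eight of ten from -1.0 kcal/mol to +0.2 kcal/mol: this step lies inside that span. The class's median move, -0.3 kcal/mol, is small: what counts on a next step of this class computed alike is the allowance: the barrier at B3LYP/def2-SVP with the median added came within 0.7 kcal/mol of the barrier at B3LYP-D3(BJ)/def2-SVP in eight of ten or more of these steps. This step's own sum, 67.5 kcal/mol, misses its barrier at B3LYP-D3(BJ)/def2-SVP by 0.2 kcal/mol: within the allowance; taken as it is, the barrier at B3LYP/def2-SVP misses that at B3LYP-D3(BJ)/def2-SVP by 0.1 kcal/mol; this step is one of the 96 steps counted.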